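`[C-:6]#[O+:2].[H]/N=C1/C[NH:4]/[C:1]1=N/[H]`

The drawing of this reaction puts an imine group on C1, a second imine group on the ring carbon next to C1, and a hydrogen and a methylene group on N4: `[C-:6]#[O+:2].[H]/N=C1/C[NH:4]/[C:1]1=N/[H]>>[H]/N=C1/C[NH:4][C:6](=[O:2])/[C:1]1=N/[H]`. The class of this step gathers steps that start from two molecules, drawn from a public data set and recomputed alike, in each of which, as here, a carbon-carbon bond forms, a carbon-nitrogen bond forms, a carbon-nitrogen bond breaks and a carbon-oxygen triple bond becomes a double bond. The class takes in which changing bonds share an atom and leaves out all else in a structure; in size the members go up to 10 non-hydrogen atoms. One reactant is carbon monoxide, with the formal negative charge on C6, the formal positive charge on O2 and a triple bond between them. The other reactant is a four-membered ring of C1, N4, the methylene carbon and the second imine carbon, and C1 is bonded to N4 and to that imine carbon. In this step C6 enters the ring between C1 and N4: C6-C1 forms, N4-C6 forms and N4-C1 breaks. At the saddle point C1, N4 and C6 form a three-membered ring, with O2 outside it. The product has a new five-membered ring in which C6 is a carbonyl carbon, double-bonded to O2 and bonded to both N4 and C1, and N4 is now an amide nitrogen. Both barriers are electronic energies in the gas phase, counted from the separated molecules, on geometries from B3LYP-D3(BJ)/def2-SVP. +0.7 kcal/mol: by so much this step's barrier moves from M06-2X/def2-TZVP, 65.7 kcal/mol, to ωB97M-V/def2-TZVP, 66.4 kcal/mol. The 68 steps of its class computed alike show +0.5 kcal/mol in the median for that change, eight of ten between -0.4 kcal/mol and +1.3 kcal/mol: this step lies inside that span. A small median move, +0.5 kcal/mol: the allowance is what to mind; the barrier at ωB97M-V/def2-TZVP of a next step computed alike is estimated by its barrier at M06-2X/def2-TZVP with the class's median added, give or take 0.9 kcal/mol: of the steps counted, eight of ten or more bear that out. Left as it stands, this step's 65.7 kcal/mol at M06-2X/def2-TZVP lies 0.7 kcal/mol from its barrier at ωB97M-V/def2-TZVP; once the median is added the distance is 0.2 kcal/mol (the sum: 66.2 kcal/mol): within the allowance. This step belongs to the 68 steps counted.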